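What does the calculation say about this step, `Brc1ccc(C[CH:1]=[O+:5][BH3-:7])cc1>>Brc1ccc(C[CH2:1][O:5][BH2:7])cc1`: how high is the barrier, and how far along is the transition state?

Let us take it slowly and start with what the forecaster could see, and what not. It had the two drawn structures, the bonds that change, the level and the medium, and it had no number from the calculation. You are in the same position when you read the drawing, so read it with me.

As drawn, from left to right, this step is a hydride shift from boron to carbon in the Lewis adduct of a borane and a carbonyl compound.

On the left, O5 carries a formal positive charge and is drawn double to C1. B7 carries a formal negative charge and holds H7 along with two further hydrogens. C1 bears one hydrogen and a methylene group that leads to the bromophenyl ring. On the right, no formal charge remains. The former H7 stands on C1, C1-O5 drops to a single bond, and B7 keeps two hydrogens and its link to O5. So H7-C1 forms and B7-H7 breaks.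

From this the forecaster reasoned that the polarised carbon-oxygen double bond would collapse into a single bond. It reasoned that the positive charge on oxygen would disappear and that boron would become neutral. The forecaster concluded that the step would be strongly downhill. The forecaster reasoned that a step of that kind should have an early transition state. The forecaster thought that the boron-hydrogen bond should be only modestly stretched there, and it expected the new carbon-hydrogen bond to be still long. The forecaster judged that coordination at oxygen had already done the activating, and it reasoned that the remaining cost would come from bending a boron-hydrogen bond toward carbon. It expected the barrier to reflect that bending cost alone.

Now we can turn to the calculation, and one convention comes before any energy. Barriers are counted from the minimum at the reactant end of the path; unless something else is named they are given in electronic energy, in the gas phase, at M06-2X/def2-TZVP//B3LYP-D3(BJ)/def2-SVP.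

The top of the path is a true saddle point, with a single imaginary frequency of 256i cm-1. Of the stretching of the two forming and breaking bonds in the imaginary mode, H7-C1 makes up 99%. The climb to that point comes out as a 13.9 kcal/mol barrier in electronic energy above the minimum at the reactant end of the path at M06-2X/def2-TZVP//B3LYP-D3(BJ)/def2-SVP in the gas phase. The blind forecast of 7.0 kcal/mol for the barrier in electronic energy above the minimum at the reactant end of the path at M06-2X/def2-TZVP//B3LYP-D3(BJ)/def2-SVP in the gas phase was 6.9 kcal/mol too low. Across the whole step, the calculation arrives at a reaction energy in electronic energy between the minima at the two ends of the path at M06-2X/def2-TZVP//B3LYP-D3(BJ)/def2-SVP in the gas phase that comes to -41.5 kcal/mol.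

What about the bond that has to break? The path opens with B7-H7 at 1.22 Å at the reactant end of the path, and the saddle point has B7-H7 at 1.24 Å at the transition state. The forecast of 1.35 Å for B7-H7 was 0.11 Å too long.

And the bond that has to form? The finished alcohol-type end of the path has H7-C1 at 1.10 Å at the product end of the path, and the saddle point has H7-C1 at 2.11 Å at the transition state. The forecast of 1.50 Å for H7-C1 was 0.61 Å too short.

Next we need a measure of how far the bonding has moved, and the charges belong with it. The bond orders are of Wiberg's kind, in the IAO basis and the charges are IAO charges, at B3LYP-D3(BJ)/def2-SVP. On boron the calculation has a charge of -0.25 e on B7 at the reactant end of the path, and then a charge of -0.19 e on B7 at the transition state. On the carbon that receives the hydrogen it has a charge of 0.29 e on C1 at the reactant end of the path, and then a charge of 0.33 e on C1 at the transition state.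

Look at the saddle point bond by bond. The two bonds that are drawn as forming and breaking stand at a bond order of 0.06 for H7-C1 and a bond order of 0.89 for B7-H7. The two bonds around oxygen stand at a bond order of 1.55 for C1-O5 and a bond order of 0.53 for B7-O5.

How far have the forming and breaking bonds come? H7-C1 has covered 3% of the way to its product bond order, and B7-H7 has covered 8% of the way to its product bond order. The two forming and breaking bonds have made 6% of their change in bond order on average. The blind forecast that the transition state would be early holds: the transition state is early.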